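`CC(=O)c1ccc([Se:5]C)cc1.C[C:7](=[O:4])[O:8][OH:2]`

Selenium Se5 in `CC(=O)c1ccc([Se:5]C)cc1` bears a methyl group and an aromatic ring, and that ring carries an acetyl group para to Se5. Its partner is `C[C:7](=[O:4])[O:8][OH:2]`, in which C7 bears a methyl group, a double bond to O4 and a single bond to O8; O8 is bonded to O2, and O2 bears H2. On the other side of the arrow stand `CC(=O)c1ccc([Se@:5](C)=[O:2])cc1` and `C[C:7]([OH:4])=[O:8]`. As drawn, from left to right, this step is an oxidation of a selenide to the selenoxide by a peracid.

Among the named atoms, the selenide contributes Se5 alone, which has two carbon neighbours and no oxygen on the reactant side. The peracid contributes O2, O4, O8, C7 and H2. On the product side, Se5-O2 is a new bond, drawn double, and O2-O8 is gone: O2 passes from O8 to Se5. Se5 now bears three different groups, the methyl group, the ring and O2, and the product carries a stereo mark at this atom. H2 also leaves its partner: O2-H2 breaks, H2 passes to O4, and H2-O4 forms. Both ends of this hydrogen shift lie within the peracid. At C7, the bond C7-O4 drops to a single bond, and O8-C7 rises to a double bond. The two oxygen atoms on C7 exchange roles as drawn: O4, the carbonyl oxygen of the peracid, is the hydroxyl oxygen of acetic acid, and O8, a peroxide oxygen on the reactant side, is its carbonyl oxygen.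

Both levels are run on one set of geometries, from B3LYP-D3(BJ)/def2-SVP; all energies are electronic energies in the gas phase; by reaction energy is meant the difference between the separate, relaxed molecules of the two sides. At B3LYP-D3(BJ)/def2-SVP this step's reaction energy is -23.3 kcal/mol; at ωB97M-V/def2-TZVP it is -29.3 kcal/mol: the reaction energy shifts by -6.0 kcal/mol. In this class, with 47 steps counted, the shift has a median of -5.1 kcal/mol, eight of ten from -6.0 kcal/mol to -3.7 kcal/mol; among those counted, this step lies at the lower end of that span. With a further step of this class in hand, the estimate of the reaction energy at ωB97M-V/def2-TZVP is the value at B3LYP-D3(BJ)/def2-SVP less 5.1 kcal/mol, give or take 1.4 kcal/mol, that span's farthest reach from its median; the margin tells how well the one level can stand in for the other in this class, not how accurate either is. Applied to this step, the rule turns -23.3 kcal/mol into -28.4 kcal/mol (less 5.1 kcal/mol); at ωB97M-V/def2-TZVP the calculation gives -29.3 kcal/mol; the two values lie 0.9 kcal/mol apart, inside the margin; taken over unchanged, the value at B3LYP-D3(BJ)/def2-SVP would lie 6.0 kcal/mol from the one at ωB97M-V/def2-TZVP.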